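`C=[C:5](O)[CH2:6]/[C:9](N)=[CH:1]/C`

Take the reactant as drawn and begin with the groups. C5 carries a hydroxyl group and a double bond to a terminal methylene, and it is bonded to C6, a methylene carbon. C6 is joined to C9, which carries an amino group and a double bond to C1, and C1 carries a methyl group. Here is the step you are going to follow: `C=[C:5](O)[CH2:6]/[C:9](N)=[CH:1]/C>>C=[C:5](O)[CH:1](C)[C:9](N)=[CH2:6]`. Now read the two sides against each other. C5-C1 forms and C6-C5 breaks, while C6-C9 rises to a double bond and C9-C1 drops to a single bond. So C5 moves from one end of the three-carbon unit C6, C9, C1 to the other, and on the right C6 is a terminal methylene.

What would you expect from these structures alone? The forecaster reasoned that a shift of this kind could not run as a clean pericyclic loop and would be costly. The forecaster argued that the hydroxyl group and the amino group would share whatever charge or spin developed. It expected them to bring the barrier well below that of a bare hydrocarbon shift. The forecaster expected C5 to reach toward C1 while C6-C5 stayed largely intact, and it reasoned that C6-C5 would release only once that contact stood. The forecaster pictured a single transition state lying midway, and it expected the path around it to have two recognisable stages, bond making ahead of bond breaking.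

Now follow the path. Energies are given in electronic energy at B3LYP-D3(BJ)/def2-SVP in the gas phase, unless something else is named, and a barrier is counted from the minimum at the reactant end of the path. For the bonds, the charges are IAO charges and the bond orders are of Wiberg's kind, in the IAO basis.

Take the pair C5 and C1, and with it the bond C6-C5. 1% into the stretch of the path in which the bonds change, the electronic energy at B3LYP-D3(BJ)/def2-SVP in the gas phase stands at 52.4 kcal/mol above the minimum at the reactant end of the path; C5-C1 is 2.26 Å long (bond order 0.10), C6-C5 is 1.53 Å long (0.98).

Where does the transition state lie? The transition state comes at 39% of the stretch of the path in which the bonds change. The blind forecast that the transition state would be central does not hold: the two forming and breaking bonds have made 37% of their change in bond order at the transition state, on average: by that measure (under 40% early, over 60% late) it is early; where it lies on the way, in per cent of the stretch, is another measure.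

And how high do you have to climb? The climb comes out as a barrier of 81.6 kcal/mol in electronic energy above the minimum at the reactant end of the path at ωB97M-V/def2-TZVP//B3LYP-D3(BJ)/def2-SVP in the gas phase. The path's own profile has a barrier of 85.9 kcal/mol in electronic energy above the minimum at the reactant end of the path at B3LYP-D3(BJ)/def2-SVP in the gas phase. As to the height, the blind forecast of 35.0 kcal/mol for the barrier in electronic energy above the minimum at the reactant end of the path at B3LYP-D3(BJ)/def2-SVP in the gas phase lies 50.9 kcal/mol under the calculated value.

Return to C5-C1 and C6-C5 once more. 49% into the stretch of the path in which the bonds change, the electronic energy at B3LYP-D3(BJ)/def2-SVP in the gas phase stands at 83.6 kcal/mol above the minimum at the reactant end of the path; C5-C1 is 1.73 Å long (bond order 0.74), C6-C5 is 1.65 Å long (0.77). At 49% of that stretch the path is not yet at its end: the energy there lies 82.8 kcal/mol above the minimum at the product end of the path. The step carries a reaction energy of 0.8 kcal/mol in electronic energy between the minima at the two ends of the path at B3LYP-D3(BJ)/def2-SVP in the gas phase.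

Do the bonds change together or one after the other? C5-C1 reaches half of its change at 36% of the stretch of the path in which the bonds change, and C6-C5 reaches half of its change at 68% of that stretch. Concerning the sequence, the blind forecast that C5-C1 would change before C6-C5 along the path holds: along the path C5-C1 changes before C6-C5. The forecast that the path would run in two stages does not hold: the path has a single stage.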